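Bonds to make in `C[CH:5]=[N+:4]=[N-:7].CCS(=O)(=O)[C:8]#[N:1]>>CCS(=O)(=O)[C:8]1=[N:1][N:7]=[N:4][C@H:5]1C`: C5-C8 and N7-N1, and nothing breaks outright. C5-N4 drops to a single bond, and C8-N1 goes from a triple bond to a double bond in the drawing. The step drawn here, read from left to right, is a 1,3-dipolar cycloaddition of a diazo compound to a nitrile. Partner A is `C[CH:5]=[N+:4]=[N-:7]`, which bears N4, C5 and N7, and partner B is `CCS(=O)(=O)[C:8]#[N:1]`, which bears N1 and C8. Reading the groups off the drawing: C5 carries a methyl group and a hydrogen, C8 carries the ethylsulfonyl group, and N1 and N7 are end atoms with nothing else attached. The product is a five-membered ring with three nitrogens and two carbons.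

Convention for everything below: by bond order is meant the Wiberg bond order in the IAO basis, by charge the IAO charge, at B3LYP-D3(BJ)/def2-SVP. Open points, as a note to self: do the new bonds form in a single event, or is there an intermediate on the way? Which of them gets further by the saddle point? Which partner hands over electrons? What does bending each partner into shape cost, how high is the barrier, and where does the step end?

Taking these in turn: the path has a single stage. At the saddle point the reacting atoms form a ring of five atoms, and the optimised structure has lengths of 2.03 Å for C5-C8 and 2.59 Å for N7-N1 at the transition state. For comparison, the path ends with a C5-C8 distance of 1.50 Å at the product end of the path and an N7-N1 distance of 1.49 Å. In bond order, the saddle point has a bond order of 0.39 for C5-C8 at the transition state and a bond order of 0.17 for N7-N1. C5-C8 has covered 37% of the way to its product bond order, and N7-N1 has covered 15% of the way to its product bond order. Along the path N7-N1 lags behind C5-C8. The bonds already present in the partners stand at a bond order of 1.22 for C5-N4 at the transition state, a bond order of 2.55 for C8-N1 and a bond order of 2.42 for N4-N7. Now the position on the path: the two forming bonds have made 26% of their change in bond order on average, and the saddle point is early.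

Next, the electrons. Partner A has given up 0.31 e of charge at the transition state, and partner B has taken up 0.31 e of charge at the transition state. Atom by atom, the path takes N1 from N1 with a charge of -0.17 e at the reactant end of the path to N1 with a charge of -0.31 e at the transition state. On the other partner, the path takes C5 from C5 with a charge of -0.25 e at the reactant end of the path to C5 with a charge of -0.13 e at the transition state.

Energies now, and a note on what they mean: unless something else is named, an energy here is an electronic energy at ωB97M-V/def2-TZVP on geometries from B3LYP-D3(BJ)/def2-SVP in the gas phase, and a barrier is counted from the complex of the two partners. What does the bending cost? The electronic distortion energy of partner A at B3LYP-D3(BJ)/def2-SVP in the gas phase, 11.8 kcal/mol, is larger than that of partner B, 8.7 kcal/mol. Opposite these two stands an electronic interaction energy of -25.3 kcal/mol between the two distorted partners at the transition state at B3LYP-D3(BJ)/def2-SVP in the gas phase. For the height of the step, the calculation puts a 6.8 kcal/mol barrier in electronic energy above the complex of the two partners at ωB97M-V/def2-TZVP//B3LYP-D3(BJ)/def2-SVP in the gas phase. And where the step ends, the calculation has a -23.6 kcal/mol reaction energy in electronic energy between the minima at the two ends of the path at ωB97M-V/def2-TZVP//B3LYP-D3(BJ)/def2-SVP in the gas phase.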